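What changes in the step `COC[C@@:7]1([O:8][C:2](SC)=[S:1])CCC[CH2:6]1>>COC[C:7]1=[CH:6]CCC1.CS[C:2](=[O:8])[SH:1]`, and what margin belongs to a further step of its class?

As drawn, from left to right, this step is a Chugaev elimination.

The bond H6-S1 has to form, while H6-C6 and C7-O8 have to break. C6-C7 rises to a double bond, O8-C2 rises to a double bond, and C2-S1 drops to a single bond. The reactant is a cyclopentane, with five carbons in its ring. One ring carbon, C7, carries a methoxymethyl group and the oxygen O8; O8 is joined to C2, which carries the sulfur S1 by a double bond and a methylthio group by a single bond. C7 has no hydrogen of its own, and its ring neighbour C6 is a methylene carbon bearing H6. Along the drawn bonds, the path from S1 to H6 runs through C2, O8, C7 and C6. H6 passes from C6 to S1. One product is a cyclopentene with the methoxymethyl group on the alkene carbon C7. The other is a small open-chain molecule: the carbonyl carbon C2 flanked by the methylthio group and by the thiol group that S1 and H6 make up.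

Only the level of the energy changes: the geometries are those of B3LYP-D3(BJ)/def2-SVP; a reaction energy is the difference between the separate, relaxed molecules of the two sides; electronic energies in the gas phase are used throughout. The reaction energy of this step is 12.7 kcal/mol at B3LYP-D3(BJ)/def2-SVP, 10.1 kcal/mol at ωB97M-V/def2-TZVP, a shift of -2.6 kcal/mol. In this class, with 148 steps counted, the shift has its median at -2.2 kcal/mol; -3.2 kcal/mol to -0.7 kcal/mol holds eight of ten; this step, one of those counted, lies inside that span. For a further step in this class, take 2.2 kcal/mol off its reaction energy at B3LYP-D3(BJ)/def2-SVP to estimate the one at ωB97M-V/def2-TZVP, allowing 1.5 kcal/mol, that span's farthest reach from its median; that margin is on the change of level alone. Applied to this step, the rule turns 12.7 kcal/mol into 10.5 kcal/mol (less 2.2 kcal/mol), where ωB97M-V/def2-TZVP gives 10.1 kcal/mol; 0.4 kcal/mol apart, inside the margin.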